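The ylide `C/[N+:3]([CH2-:8])=[CH:9]/C` has a methyl group on N3, a methyl group on C9 and two hydrogens on C8, and both reactions use it. In one alkyne, `CS[C:4]#[C:5]C`, C4 carries the methylthio group and C5 a methyl group. In the other, `C[C:5]#[C:4]CO`, C4 carries the hydroxymethyl group and C5 again a methyl group. Sulfur is bonded directly to C4, whereas the oxygen stands one carbon away from it. The methylthio member is drawn as `C/[N+:3]([CH2-:8])=[CH:9]/C.CS[C:4]#[C:5]C>>CS[C:4]1=[C:5](C)[CH2:8][N:3](C)[C@@H:9]1C`. Two bonds form, C9-C4 and C8-C5, and a five-membered ring closes. The one change in the structures therefore sits on an atom that gains a bond.

From the structures one would expect the group on C4 to bear on the barrier. The forecaster reasoned that C8 was the more nucleophilic end and that negative charge would gather on C4. It expected almost no help with that charge from the hydroxymethyl group. It expected the sulfur on C4 to stabilize that charge and to make the triple bond a better acceptor. The forecaster concluded that the methylthio member would have the lower barrier. The forecaster judged the size of that gap as well.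

Unless something else is named, an energy here is an electronic energy at ωB97M-V/def2-TZVP on geometries from B3LYP-D3(BJ)/def2-SVP in the gas phase and a barrier is counted from the separated molecules. On the order of the two members, the blind forecast that the methylthio member would have the lower barrier holds: the barrier in electronic energy above the separated molecules at ωB97M-V/def2-TZVP//B3LYP-D3(BJ)/def2-SVP in the gas phase for the hydroxymethyl member, 1.9 kcal/mol, is higher than that for the methylthio member, -0.4 kcal/mol. The blind forecast of 2.0 kcal/mol for the gap by which the methylthio member would lie below the other, both barriers taken in electronic energy above the separated molecules at ωB97M-V/def2-TZVP//B3LYP-D3(BJ)/def2-SVP in the gas phase, came out 0.3 kcal/mol too small, which counts as a hit. From one member to the other, the barrier in electronic energy above the separated molecules at ωB97M-V/def2-TZVP//B3LYP-D3(BJ)/def2-SVP in the gas phase of the methylthio member lies 2.3 kcal/mol below that of the hydroxymethyl member.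

Each member's transition state can now be taken bond by bond. Charges are IAO charges and bond orders are Wiberg bond orders in the IAO basis, at B3LYP-D3(BJ)/def2-SVP. The group that differs stands on C4. The bond to look at next is C9-C4. Here the two saddle points differ: C9-C4 at the transition state of the methylthio member, 2.57 Å, is longer than that bond at the transition state of the hydroxymethyl member, 2.49 Å. Set beside its partner bond, C9-C4 at the transition state of the methylthio member, 2.57 Å, is longer than C8-C5, 2.43 Å, and C9-C4 at the transition state of the hydroxymethyl member, 2.49 Å, is longer than C8-C5, 2.45 Å. On the progress of the bonds, at the transition state of the hydroxymethyl member, C8-C5 and C9-C4 are about equally far along. The transition state is early in both members. Turning to the atom that bears the group, the charge on C4 at the transition state of the methylthio member, -0.29 e, is more negative than that at the transition state of the hydroxymethyl member, -0.13 e. The remaining sites can be named in one clause: the two members are about the same in the C8-C5 distance, the charge on C9, the charge on C8 and the charge on C5, all at the transition state. Where the step ends comes next: the reaction energy in electronic energy between the separate, relaxed molecules of the two sides at ωB97M-V/def2-TZVP//B3LYP-D3(BJ)/def2-SVP in the gas phase for the hydroxymethyl member, -85.1 kcal/mol, and that for the methylthio member, -85.4 kcal/mol, are about the same.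

Does the C9-C4 distance at the transition state go along with the barrier here?

In this pair the lower barrier in electronic energy above the separated molecules at ωB97M-V/def2-TZVP//B3LYP-D3(BJ)/def2-SVP in the gas phase goes with the longer C9-C4 distance at the transition state.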